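Which bonds are new and which are gone in the step `[cH:9]1[cH:2][n:8][n:7][cH:11][n:10]1.COC(=O)[C:3](CO)=[CH2:4]>>COC(=O)[C@@:3]1(CO)[C@H:2]2[CH:9]=[N:10][C@H:11]([N:7]=[N:8]2)[CH2:4]1`, and what stands at its reacting atoms?

The step drawn here, read from left to right, is a Diels-Alder reaction of an azine with an alkene or allene.

At C3 of the alkene `[CH2:4]=[C:3](CO)C(=O)OC` stand a methyl ester group and a hydroxymethyl group; the other carbon of the double bond, C4, is a methylene end with two hydrogens. The azine `[cH:9]1[cH:2][n:8][n:7][cH:11][n:10]1` is a six-membered ring of three carbons and three nitrogens, with N7 and N8 adjacent and N10 apart from them. Its reacting atoms are C2 and C11, which stand opposite each other in the ring and carry one hydrogen each.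

The product `COC(=O)[C@:3]1(CO)[CH2:4][C@@H:11]2[N:10]=[CH:9][C@H:2]1[N:8]=[N:7]2` is a single molecule, a bridged bicycle with C2 and C11 as its bridgeheads. Two bonds form: C2-C3 joins the substituted alkene carbon to the azine ring, and C11-C4 joins the methylene end to it. No bond breaks outright. C3-C4 drops to a single bond. In the former azine ring, C2-N8, N7-C11, C9-C2 and C11-N10 each drop to a single bond, while N8-N7 rises to a double bond and C9-N10 rises to a double bond. The product is drawn with a defined configuration at C2, C3 and C11.

Energies, geometries and harmonic frequencies alike come from B3LYP-D3(BJ)/def2-SVP, gas phase; the class is one in which two molecules become one; both reaction energies are taken between the separate, relaxed molecules of the two sides, the reactant side's energy being taken off the product side's; each species counts as an ideal gas at 1 atm, 298.15 K. In electronic energy the reaction energy is -14.5 kcal/mol, in free energy 3.6 kcal/mol: this step's correction comes to +18.1 kcal/mol. Two molecules end as one, so free motion has turned into vibration: the entropy term alone comes to +15.4 kcal/mol; beside the entropy term stands +2.7 kcal/mol of zero-point energy and thermal enthalpy. Taking every class together, over 22,021 computed steps in which two molecules become one, none larger than 28 non-hydrogen atoms, the corrections have their median at +18.1 kcal/mol; +16.1 kcal/mol to +19.7 kcal/mol holds four in five; without a class to go by, the estimate is the electronic reaction energy plus 18.1 kcal/mol, give or take 2.0 kcal/mol. The margin is too narrow for some kinds of joining, though, whose correction is only about 15 kcal/mol. Among 586 counted steps of this class the median correction is +18.7 kcal/mol; +17.4 kcal/mol to +20.2 kcal/mol holds four in five; the step told here stands inside that range. The class's rule gives a further step's reaction energy in free energy as its electronic reaction energy plus 18.7 kcal/mol, give or take 1.5 kcal/mol, that range's farthest reach from its median; a margin here is on the correction alone, not on the reaction energy's own accuracy. For this step the coarser estimate, 3.6 kcal/mol, meets the computed value to the tenth. Worked with the class's median, -14.5 kcal/mol plus 18.7 kcal/mol comes to 4.2 kcal/mol, 0.6 kcal/mol from the computed 3.6 kcal/mol, inside the class's margin of 1.5 kcal/mol; here the coarser rule comes nearer.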